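`COC[C:4]1=[CH:5][C@@H:2]2O[C@H:9]1[CH:7]=[CH:3]2`

A: A methoxymethyl group sits on C4 of the bicyclic reactant, and an oxygen bridge joins C2 to C9: `COC[C:4]1=[CH:5][C@@H:2]2O[C@H:9]1[CH:7]=[CH:3]2>>COC[c:4]1[cH:5][cH:2]o[cH:9]1.[CH:3]#[CH:7]`.

B: What stands next to the reacting atoms?

A: C4 carries the side chain and is bonded to the bridgehead C9. C5 bears a hydrogen and is bonded to the other bridgehead, C2. Each bridgehead holds one hydrogen, the oxygen and two ring carbons. The double bond C7-C3 has one hydrogen on each carbon and no substituent.

B: Which rings does the reactant hold as drawn?

A: Two five-membered rings share the oxygen bridge, and each holds the oxygen, C2 and C9. One of them runs through C4 and C5, the other through C3 and C7. A six-membered carbon ring runs round C2, C3, C7, C9, C4 and C5.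

B: Which bonds have to go to reach the products?

A: C2-C3 and C9-C7 break in the same step. That frees C3 and C7 as acetylene, and C7-C3 becomes a triple bond.

B: Are those two bonds alike as drawn?

A: They differ in their surroundings. C9-C7 breaks at the bridgehead beside C4, which carries the side chain, and C2-C3 breaks at the bridgehead beside C5, which carries a hydrogen.

B: What remains of the bicycle?

A: The five-membered ring of the oxygen, C2, C5, C4 and C9 stays closed and becomes a furan ring. C2-C5 rises to a double bond, C4-C9 rises to a double bond, and C5-C4 drops to a single bond.

B: And the side chain?

A: The methoxymethyl group stays on C4, and none of its bonds change. In the furan, C9 stands between C4 and the ring oxygen.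

B: How high is the saddle point for this step?

A: Each number in a solvent rests on single points at the gas-phase geometries, in electronic energy at B3LYP-D3(BJ)/def2-SVP, and is set against the gas phase; the barrier is counted from the minimum at the reactant end of the path; up to 0.5 kcal/mol counts as about the same. The calculation finds a barrier of 37.1 kcal/mol in the gas phase.

B: In the conductor-like model acetonitrile raises the barrier by 0.1 kcal/mol and toluene raises it by 0.1 kcal/mol: both count as about the same as in the gas phase. In SMD acetonitrile raises the barrier by 1.1 kcal/mol and toluene raises it by 1.4 kcal/mol. Between the conductor-like model and SMD the barrier differs most for toluene: by 1.3 kcal/mol, SMD's being the higher.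

A: Charges are IAO charges. The labelled atoms are the bridgeheads C2 and C9, the alkene carbons C3 and C7, and the alkene carbons C4 and C5; at them C2-C3 and C9-C7 break, C2-C5 and C4-C9 rise to double bonds, C7-C3 becomes a triple bond and C5-C4 drops to a single bond.

B: Signs aside, the labelled atoms bear 0.11 e more charge at the transition state than at the reactant end of the path. Take 100 steps computed alike whose labelled atoms bear over 0.10 e more charge, signs aside, at the transition state: acetonitrile in the conductor-like model lowers the barrier in 64 of them, leaves it about the same in 21 and raises it in 15; this step is among the 21 with about the same barrier; in SMD acetonitrile raises this step's barrier.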